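Faced with `c1(c2c([nH]c(C[C@H](CO)O)n2)[n:1]cn1)N.[Br:8][CH2:2]c1ccc(cc1)F>>Fc1ccc([CH2:2][n+:1]2cnc(N)c3nc(C[C@@H](O)CO)[nH]c32)cc1.[Br-:8]`, the forecaster reasoned that turning two neutral molecules into a cation and an anion would be costly.

In kind, the step is a substitution of halide by the ring nitrogen of a pyridine-type heteroarene.

The forecaster expected the benzylic position to help C2 as it stood between nucleophile and leaving group. The forecaster judged bromide a good leaving group. N1 was thought to gain nucleophilicity from the amino group. The forecaster reasoned that the neighbouring ring nitrogen-hydrogen group and the hydroxyl groups of the side chain could offer electrostatic stabilization. It argued that attraction between the two partners should add to this. The forecaster thought these effects should pull the transition state below that of a simple amine and methyl halide. The forecaster concluded that they would only partly offset the charge separation and that the barrier would remain positive.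

On geometry, the forecaster pictured substantial charge on the departing bromine. It expected C2-Br8 to be stretched markedly from its usual length. It expected N1-C2 to be only modestly longer than a finished bond.

Now the structures themselves. In the reactants, N1 is a neutral ring nitrogen of the substrate, and C2 is the benzylic carbon of the fluorobenzyl bromide, bonded to Br8. In the product, N1 carries the fluorobenzyl group and a formal positive charge, and Br8 stands alone as bromide. Between these two sides, N1-C2 forms and C2-Br8 breaks.

The neural network potential OrbMol v2 yielded both energies and geometries.

Gas-phase electronic energy is meant, counted from the isolated molecules, except where stated.

This step has a 23.7 kcal/mol barrier. The blind forecast of 14.0 kcal/mol for the barrier proved 9.7 kcal/mol too low. The barrier belongs to one initial conformer.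

The geometry of the saddle point comes next. GFN2-xTB supplied both the charges and the Wiberg bond orders.

The calculation places a C2-Br8 distance of 1.96 Å at the start of the path beside C2-Br8 of length 2.59 Å at the saddle point. The guess of 2.55 Å for C2-Br8 came out 0.04 Å too short.

The saddle point carries C2-Br8 with a bond order of 0.43, beside N1-C2 with a bond order of 0.38.

Turning to the nitrogen, the optimised product has N1-C2 at 1.49 Å in the path's last minimum, and the saddle point has an N1-C2 length of 1.92 Å in the transition structure. The guess of 2.02 Å for N1-C2 lay 0.10 Å too long. The potential approximates ωB97M-V with def2-TZVPD.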